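What can be read off the drawn structures? In `CC[CH:4]=[N+:9]=[N-:8]` the carbon C4 bears an ethyl group and a hydrogen and is joined to N9, which carries the formal positive charge; the terminal N8 carries the negative one. In `C/[CH:5]=[CH:3]/C=O` C5 bears a methyl group and C3 bears the aldehyde group.

Which bonds must change? C4-C3 forms and N8-C5 forms, so a ring closes, as drawn in `CC[C@H:4]1[N:9]=[N:8][C@@H:5](C)[C@@H:3]1C=O`. At the transition state the reacting atoms make a ring of five atoms, and the aldehyde's carbonyl group is s-trans to the reacting C5-C3 double bond.

How high should the climb be? The forecaster reasoned that C4 is the nucleophilic end of the diazo unit. It reasoned that the carbon of the enal remote from the aldehyde group would be the natural partner for that end, so that joining C4 to C3 should cost extra energy. The forecaster thought that the methyl group on C5 would hamper the approach of N8. It thought, mistakenly, that the ethyl group on C4 would press against the aldehyde group on C3; the two lie on opposite faces of the drawn ring.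

What should the reaction energy look like? The forecaster argued that two pi bonds are traded for two sigma bonds, so that much energy should be released. It expected three substituents on neighbouring ring carbons to take a small part of that back.

From where is the energy counted? The convention comes before any value: barriers are counted from the separated molecules; unless something else is named they are given in electronic energy, in the gas phase, at ωB97M-V/def2-TZVP//B3LYP-D3(BJ)/def2-SVP.

How high is the saddle point in that convention? The calculation finds an 11.1 kcal/mol barrier in electronic energy above the separated molecules at ωB97M-V/def2-TZVP//B3LYP-D3(BJ)/def2-SVP in the gas phase. The blind forecast of 17.0 kcal/mol for the barrier in electronic energy above the separated molecules at ωB97M-V/def2-TZVP//B3LYP-D3(BJ)/def2-SVP in the gas phase was 5.9 kcal/mol too high.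

What does the product side give? Ring closure comes with a -38.9 kcal/mol reaction energy in electronic energy between the separate, relaxed molecules of the two sides at ωB97M-V/def2-TZVP//B3LYP-D3(BJ)/def2-SVP in the gas phase. On this quantity, the blind forecast of -38.0 kcal/mol for the reaction energy in electronic energy between the separate, relaxed molecules of the two sides at ωB97M-V/def2-TZVP//B3LYP-D3(BJ)/def2-SVP in the gas phase was 0.9 kcal/mol too high, which counts as a hit.

What happens to the same saddle point in other kinds of energy? With the vibrations' zero-point term included, going from electronic energy to electronic energy with zero-point energy at B3LYP-D3(BJ)/def2-SVP in the gas phase raises the barrier, counted from the separated molecules, by 1.7 kcal/mol. The next kind is a 12.0 kcal/mol barrier in enthalpy above the separated molecules at ωB97M-V/def2-TZVP//B3LYP-D3(BJ)/def2-SVP in the gas phase. Beyond that, going from electronic energy to free energy (harmonic, 1 atm) at B3LYP-D3(BJ)/def2-SVP in the gas phase raises the barrier, counted from the separated molecules, by 14.7 kcal/mol, and the value itself is a 25.8 kcal/mol barrier in free energy (harmonic, 1 atm) above the separated molecules at ωB97M-V/def2-TZVP//B3LYP-D3(BJ)/def2-SVP in the gas phase.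

What is the treatment of low modes after Grimme? Each vibration's entropy is placed between that of a harmonic oscillator and that of a free rotor, closer to the rotor the softer the vibration is, while zero-point energy and enthalpy stay harmonic.

What does this treatment give for the step? The computed result is a 26.0 kcal/mol barrier in free energy (low modes after Grimme, 1 atm) above the separated molecules at ωB97M-V/def2-TZVP//B3LYP-D3(BJ)/def2-SVP in the gas phase.

And with the other standard state? The same saddle point then stands as a 24.1 kcal/mol barrier in free energy (low modes after Grimme, 1 M) above the separated molecules at ωB97M-V/def2-TZVP//B3LYP-D3(BJ)/def2-SVP in the gas phase.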